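Exam question: in the step `CC(C)[S@@:4](=[O:7])[S:9][CH2:8]c1cccc(C(F)(F)F)c1>>CC(C)[S:4][OH:7].FC(F)(F)c1cccc([CH:8]=[S:9])c1`, how high is the barrier, how far and which way is it corrected between two kinds of energy, and what margin belongs on a further step of the class?

H8-O7 has to form, while H8-C8 and S9-S4 have to break. The step drawn here, read from left to right, is a syn elimination of a thiosulfinate over five centres, giving a thiocarbonyl compound and a sulfenic acid.

The reactant `CC(C)[S@@:4](=[O:7])[S:9][CH2:8]c1cccc(C(F)(F)F)c1` is one neutral molecule with two sulfur atoms bonded to each other. S4 carries an isopropyl group, a doubly bonded O7 and S9, and it is drawn as a stereocentre. S9 has two neighbours, S4 and C8. C8 is a methylene carbon: it bears H8, a second hydrogen and a benzene ring, and that ring has a trifluoromethyl group meta to C8. The five centres of the step, taken along the chain, are H8, C8, S9, S4 and O7, and O7 is the end that receives H8.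

The one reactant molecule gives two neutral product molecules, and each holds one of the two sulfur atoms. C8-S9 rises to a double bond. In the sulfenic acid `CC(C)[S:4][OH:7]` the new H8-O7 bond stands, O7 is singly bonded to S4, and S4 bears the isopropyl group and O7. In the thiocarbonyl compound `FC(F)(F)c1cccc([CH:8]=[S:9])c1` C8 bears the remaining hydrogen, the aryl ring and the doubly bonded S9, which has no other neighbour.

The two barriers are taken from the reactant at its lowest located minimum; one level serves throughout, B3LYP-D3(BJ)/def2-SVP, for geometries and harmonic frequencies too; free energies are for an ideal gas at 1 atm, 298.15 K; in this class one molecule passes through the saddle point. Three terms lead from the electronic barrier to the free energy of activation: zero-point energy, thermal enthalpy, and minus the temperature times the entropy, each as a change. This step's barrier goes from 17.4 kcal/mol in electronic energy to 13.5 kcal/mol in free energy: by -3.9 kcal/mol. A median correction of -3.2 kcal/mol comes from 96 counted steps of the class; the range -4.1 kcal/mol to -2.8 kcal/mol covers four of five; the step told here lies inside that range. With only the electronic barrier of a further step in hand: take off 3.2 kcal/mol, keep 0.9 kcal/mol as margin; at least four of five counted steps lay inside. On this step the rule predicts 14.2 kcal/mol, the calculation finds 13.5 kcal/mol, 0.7 kcal/mol away, inside the margin. Oxidised sulfur needs a larger basis than def2-SVP. This step's electronic barrier is better taken from ωB97M-V/def2-TZVP, which on the same geometries gives 26.3 kcal/mol.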